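On seeing `C[C:2](C)(C)[CH:4]1C[C:3](N)=[N:1][NH:7]1>>C[C:2](C)(C)[C@:3]1(N)C[CH-:4][NH+:7]=[N:1]1`, the forecaster thought of a shift of the tert-butyl group from one ring carbon to another. The drawing is easy to read. The reactant has a five-membered ring with two neighbouring nitrogens, N1 and N7. C3 carries the amino group and a double bond to N1, N7 carries a hydrogen, and C4 carries the tert-butyl group through its quaternary carbon C2. On the product side C2 sits on C3 beside the amino group, C4 bears a formal negative charge and N7 a formal positive one. So the C2-C4 bond breaks, the C2-C3 bond forms, C3-N1 drops to a single bond, and N1-N7 rises to a double bond.

The forecaster reasoned that nothing in the reactant would help this move. The forecaster argued that the amino group on C3 would push electrons onto that carbon and make it a poor place to land. The forecaster judged that the negative charge left on C4 would get only weak help from N7, which is probably mistaken, as in the product that charge is stabilised by the positive N7 and spreads onto N1. Separated charges in the product should also cost a great deal. The forecaster concluded that the product would lie uphill and that the barrier would climb with it. The forecaster expected the saddle point to look like the product, a late transition state. The forecaster pictured C2 bridging the two ring carbons. C2 should already be close to C3, with the C2-C4 bond clearly stretched. C2-C3 was expected to come out slightly shorter than C2-C4.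

Now to the calculation. For all that comes next, barriers are counted from the minimum at the reactant end of the path; unless something else is named they are given in electronic energy, in the gas phase, at B3LYP-D3(BJ)/def2-SVP. The climb comes out as a 69.5 kcal/mol barrier in electronic energy above the minimum at the reactant end of the path at B3LYP-D3(BJ)/def2-SVP in the gas phase. The blind forecast of 56.0 kcal/mol for the barrier in electronic energy above the minimum at the reactant end of the path at B3LYP-D3(BJ)/def2-SVP in the gas phase came out 13.5 kcal/mol too low. Next comes a reaction energy in electronic energy between the minima at the two ends of the path at B3LYP-D3(BJ)/def2-SVP in the gas phase that comes to 28.0 kcal/mol. The path runs in one stage.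

Now the geometry, beginning with the bond that is lost. The optimised reactant has C2-C4 at 1.56 Å at the reactant end of the path, and the saddle point has C2-C4 at 2.77 Å at the transition state. The forecast of 2.15 Å for C2-C4 came out 0.62 Å too short. The new bond is the next question. Its final form is C2-C3 at 1.56 Å at the product end of the path, and the saddle point has C2-C3 at 2.48 Å at the transition state. The forecast of 1.95 Å for C2-C3 came out 0.53 Å too short.

Charges come next, and by bond order is meant the Wiberg bond order in the IAO basis, by charge the IAO charge. The ring carbon that gives up the tert-butyl group shows a charge of -0.01 e on C4 at the reactant end of the path and a charge of -0.13 e on C4 at the transition state. The migrating carbon has a charge of 0.05 e on C2 at the reactant end of the path and a charge of -0.05 e on C2 at the transition state. The receiving carbon has a charge of 0.21 e on C3 at the reactant end of the path and a charge of 0.21 e on C3 at the transition state.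

How far have the bonds moved at the saddle point? The computed structure has a C2-C3 bond order of 0.29 and a C2-C4 bond order of 0.26. Around the ring, the same structure has a C4-N7 bond order of 1.35 and a C3-N1 bond order of 1.39. C2-C3 stands at 31% of its change in bond order, and C2-C4 stands at 74% of its change in bond order. On average the two forming and breaking bonds stand at 52% of their change in bond order. The blind forecast that the transition state would be late does not hold: the saddle point is central. With the geometries unchanged, a better level, ωB97M-V/def2-TZVP, gives this step a barrier of 79.8 kcal/mol.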